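Begin with the structures, as they met the eye: `COC(=O)[C:5]1=[C:9](c2ccc(Cl)cc2)[C@@H:7]2O[C@H:4]1[CH:6]=[CH:8]2>>COC(=O)[c:5]1[c:9](-c2ccc(Cl)cc2)[cH:7]o[cH:4]1.[CH:8]#[CH:6]`. The forecaster thought that the formation of the furan ring would drive the step. The step drawn here, read from left to right, is a retro-Diels-Alder loss of an alkyne from a 7-oxanorbornadiene to a furan. Read off the drawing, C4 and C7 are the two bridgeheads, joined through the oxygen and through the bridge of C6 and C8, while C5 and C9 complete the other side of the frame. The ester group stands on C5 and the chlorophenyl group on C9. C7-C8 and C4-C6 break, the bridge leaves as acetylene, and C4, C5, C9, C7 and the oxygen remain as the furan.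

What would that cost? The forecaster thought that the high-energy acetylene fragment would take back part of the gain. It expected entropy to help since two fragments would form. It expected a barrier above that of a typical furan cycloreversion. How long would the breaking bonds be at the top? The forecaster reasoned that the near-symmetry of the framework would keep the two lengths close. It expected the ester and the aryl group to perturb them only slightly. Where on the path would the top lie? The forecaster judged that the bond breaking would be advanced while the acetylene carbons had yet to linearize and the furan had yet to flatten. It concluded that the transition state should be central.

Each link of that chain now needs a number. What follows is free energy (low modes after Grimme, 1 atm) at ωB97X-D/def2-SVP on geometries from B3LYP-D3(BJ)/def2-SVP in the gas phase wherever nothing else is named, with each barrier counted from the reactant at its lowest located minimum. What separates the two ends of the step? The calculation gives a 6.9 kcal/mol reaction energy in free energy (low modes after Grimme, 1 atm) between the separate, relaxed molecules of the two sides at ωB97X-D/def2-SVP//B3LYP-D3(BJ)/def2-SVP in the gas phase. And how high is the pass between them? Keeping the structures of the saddle point and of the minima on both sides as B3LYP-D3(BJ)/def2-SVP gave them, the barrier in free energy (low modes after Grimme, 1 atm) above the reactant at its lowest located minimum in the gas phase is 36.0 kcal/mol at B3LYP-D3(BJ)/def2-SVP, 39.4 kcal/mol at PBE0-D3(BJ)/def2-TZVP, 38.2 kcal/mol at ωB97M-V/def2-TZVP, 39.3 kcal/mol at ωB97X-D/def2-TZVP and 41.3 kcal/mol at ωB97X-D/def2-SVP. The blind forecast of 32.0 kcal/mol for the barrier in free energy (low modes after Grimme, 1 atm) above the reactant at its lowest located minimum at ωB97X-D/def2-SVP//B3LYP-D3(BJ)/def2-SVP in the gas phase lies 9.3 kcal/mol under the calculated value.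

Now the bonds that break, one at a time. The path takes the first from C7-C8 at 1.55 Å at the reactant end of the path to C7-C8 at 2.22 Å at the transition state. The forecast of 2.22 Å for C7-C8 is exactly the calculated value and counts as a hit. The same question goes to the other bond, which the path takes from C4-C6 at 1.55 Å at the reactant end of the path to C4-C6 at 2.09 Å at the transition state. On this bond, the forecast of 2.16 Å for C4-C6 is 0.07 Å longer than the calculated value and counts as a hit.

Is this a genuine saddle point, with one motion across it? The optimised structure has a single imaginary frequency of 561i cm-1. How is that motion shared? Of the stretching of the two breaking bonds in the imaginary mode, C7-C8 makes up 44%.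

Before any talk of progress, the yardstick has to be fixed. The bond orders are of Wiberg's kind, in the IAO basis and the charges are IAO charges, at B3LYP-D3(BJ)/def2-SVP. Does the leaving bridge take up charge? The reactant has C6 with a charge of -0.15 e at the reactant end of the path and C8 with a charge of -0.16 e. The saddle point has C6 with a charge of -0.21 e at the transition state and C8 with a charge of -0.21 e.

What is left of the bonds themselves? The saddle point carries a C7-C8 bond order of 0.36 and a C4-C6 bond order of 0.42. In the ring that becomes the furan stand a C7-C9 bond order of 1.30, a C5-C4 bond order of 1.25 and a C9-C5 bond order of 1.41. The leaving bridge has a C6-C8 bond order of 2.49. How far has each breaking bond come? C7-C8 stands at 63% of its change in bond order, and C4-C6 stands at 57% of its change in bond order. The two breaking bonds have made 60% of their change in bond order on average. As to the place of the saddle point on the path, the blind forecast that the transition state would be central does not hold: the transition state is late.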